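The two reactions are `C/[CH:7]=[CH:3]/[CH2:9][CH2:5]/[CH:1]=[CH:2]/C(F)F>>C[C@@H:7]([CH:3]=[CH2:9])[C@@H:2](C(F)F)[CH:1]=[CH2:5]` and `C/[CH:7]=[CH:3]/[CH2:9][CH2:5]/[CH:1]=[CH:2]/C(N)=O>>C[C@@H:7]([CH:3]=[CH2:9])[C@@H:2](C(N)=O)[CH:1]=[CH2:5]`. Each of the two reactions drawn here, read from left to right, is a Cope rearrangement.

One group separates the two structures: the difluoromethyl member carries a difluoromethyl group on C2, and the carbamoyl member carries a carbamoyl group there, a primary amide attached through its carbonyl carbon. The rest of the two molecules is the same. Each reactant is an open chain with two carbon-carbon double bonds, C7-C3 and C1-C2, both drawn trans and linked through the two methylene carbons C9 and C5. A methyl group sits on C7 at one end of this six-carbon reacting stretch, and the varied group sits on C2 at the other end. In both members, C7-C2 forms and C9-C5 breaks in the same step. C3-C9 and C5-C1 each rise to a double bond, and C7-C3 and C1-C2 each drop to a single bond. The varied group thus stands directly on an atom that gains a bond. Each product is an open-chain diene with two vinyl groups, one ending in C9 and the other in C5. In it, C7 and C2 are adjacent stereocentres, each drawn with a defined configuration; C7 bears the methyl group and C2 bears the varied group.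

Either member's barrier starts from the reactant at its lowest located minimum; electronic energy and the level B3LYP-D3(BJ)/def2-SVP apply to every barrier here; both media use one set of geometries, optimised in the gas phase; at 1.0 kcal/mol or less a gap counts as too close to call. In the gas phase, the difluoromethyl member has a barrier of 33.2 kcal/mol and the carbamoyl member one of 32.1 kcal/mol; the carbamoyl member's is the lower by 1.1 kcal/mol. The difluoromethyl member comes to a barrier of 33.5 kcal/mol in a conductor-like polarizable continuum model of acetonitrile, the carbamoyl member to one of 32.5 kcal/mol, a gap of 1.0 kcal/mol: too close to call. The change from the gas phase to the conductor-like model of acetonitrile moves the difluoromethyl member's barrier by +0.3 kcal/mol and the carbamoyl member's by +0.4 kcal/mol; taken as the carbamoyl member's barrier less the difluoromethyl member's, the gap is -1.1 kcal/mol in the gas phase and -1.0 kcal/mol in the conductor-like model of acetonitrile, a move of 0.1 kcal/mol. For the 254 pairs counted in this class, which 197 reactions make up, a single barrier moves by a median of 0.2 kcal/mol, the gap of a pair by a median of 0.3 kcal/mol, signs left aside; eight of ten gaps stay within 0.5 kcal/mol; where the gap is called in the gas phase, in 154 pairs, the order holds in the conductor-like model of acetonitrile in 148, turns in none and is too close to call in 6; this pair is among those counted. For a further pair of this class, what the gap is in the gas phase serves as the estimate in the conductor-like model of acetonitrile, and eight of ten stay within 0.5 kcal/mol of that; a barrier by itself moves by 0.2 kcal/mol in the median, no further than a gap (0.3 kcal/mol); these numbers leave aside how near the continuum model comes to the truth. This pair's gap moves by 0.1 kcal/mol, within the allowance of 0.5 kcal/mol; and the order that is called in the gas phase cannot be called in the conductor-like model of acetonitrile.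

How often such an estimate holds was counted on some computed cases of the class; for further cases it may hold less often.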